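`C[N+:4](C)([O-:2])[CH2:1][C:3]#[C:5]c1ccccc1Cl>>C[N:4](C)[O:2][C:5](c1ccccc1Cl)=[C:3]=[CH2:1]`

`C[N+:4](C)([O-:2])[CH2:1][C:3]#[C:5]C1CCCC1>>C[N:4](C)[O:2][C:5](C1CCCC1)=[C:3]=[CH2:1]`

As drawn, from left to right, either reaction is a [2,3] shift of propargylamine N-oxides to O-allenyl hydroxylamines.

What stays the same in the 2-chlorophenyl member and the cyclopentyl member is the reacting framework. Each reactant is a tertiary amine oxide: N4 bears two methyl groups, the methylene carbon C1 and the oxygen O2, with a formal positive charge on N4 and a formal negative charge on O2. C1 is attached to C3 of an internal alkyne, whose other carbon is C5. In both reactions the new bond C5-O2 forms and the bond C1-N4 breaks. The triple bond C5-C3 drops to a double bond, and the single bond C3-C1 rises to a double bond. The nitrogen-oxygen bond stays in place, and the drawn products carry no formal charges. The one group that is changed sits on C5, an atom that gains a bond. In the 2-chlorophenyl member it is a benzene ring with a chlorine on the ring carbon beside the point of attachment; in the cyclopentyl member it is a saturated ring of five carbons. Each product is an O-allenyl hydroxylamine: O2 carries the dimethylamino group and is bonded to C5 of the allene C5, C3, C1, which ends in a terminal methylene at C1.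

Every barrier below is an electronic energy in the gas phase; either member's barrier starts from the reactant at its lowest located minimum; at 1.0 kcal/mol or less a gap counts as too close to call; each structure is the one optimised at B3LYP-D3(BJ)/def2-SVP, whatever the level of its energy. At M06-2X/def2-TZVP the calculation gives 27.4 kcal/mol for the 2-chlorophenyl member and 25.3 kcal/mol for the cyclopentyl member; between the two lies a gap of 2.1 kcal/mol, the cyclopentyl member being the lower. The 2-chlorophenyl member comes to a barrier of 24.9 kcal/mol at ωB97M-V/def2-TZVP, the cyclopentyl member to one of 22.5 kcal/mol: the two lie 2.4 kcal/mol apart, and the cyclopentyl member has the lower barrier. The barriers move by -2.5 kcal/mol for the 2-chlorophenyl member and by -2.8 kcal/mol for the cyclopentyl member between M06-2X/def2-TZVP and ωB97M-V/def2-TZVP: the gap (the cyclopentyl member's barrier less the 2-chlorophenyl member's) goes from -2.1 kcal/mol to -2.4 kcal/mol and so moves by 0.3 kcal/mol. With 46 pairs of 36 reactions of this class counted, 1.4 kcal/mol is the median size of a barrier's move and 0.2 kcal/mol that of a gap's; eight of ten gaps move by 0.3 kcal/mol or less; of the 22 pairs with a called gap at M06-2X/def2-TZVP the order is the same at ωB97M-V/def2-TZVP for 18, the other way round for none and too close to call for 4; this pair is among those counted. With a further pair of the class in view, the estimate of the gap at ωB97M-V/def2-TZVP is the gap at M06-2X/def2-TZVP, to within 0.3 kcal/mol in eight cases of ten; a barrier by itself moves by 1.4 kcal/mol in the median, at least twice as far as a gap (0.2 kcal/mol); these numbers are on the change of level alone, not on how true either level is. The gap of this pair moves by 0.3 kcal/mol, which lies within the 0.3 kcal/mol that covers eight cases of ten; the cyclopentyl member has the lower barrier at M06-2X/def2-TZVP and at ωB97M-V/def2-TZVP alike: the order holds.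

How often such an estimate holds was counted on some computed cases of the class; for further cases it may hold less often.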